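Question: which bonds change when the two molecules below join in one step, and how high is the barrier of that step?

In `N#CC/[CH:8]=[S+:3]/[O-:4]`, C8 carries one hydrogen and a methylene group that bears the cyano group, and a double bond joins it to S3. S3 has a formal positive charge and is bonded to O4, which has a formal negative charge; neither atom carries any further group. The chain C8, S3, O4 thus has a carbon at one end and an oxygen at the other. In `FC(F)(F)[C:6]#[CH:5]`, C6 carries the trifluoromethyl group and a triple bond joins it to C5, the terminal carbon with its one hydrogen. The product as drawn is `N#CC[C@@H:8]1[S:3][O:4][CH:5]=[C:6]1C(F)(F)F`.

Reading the labels off the product, C8 is bonded to C6, the carbon with the trifluoromethyl group, and O4 is bonded to C5, the carbon with the hydrogen. Two bonds form, C8-C6 and O4-C5. Each end of the three-atom chain takes one end of the triple bond, so the drawn product has a five-membered ring of C8, S3, O4, C5 and C6. C8-S3 drops to a single bond, and C6-C5 drops to a double bond inside the ring. S3-O4 is drawn as a single bond on both sides. The formal charges on S3 and O4 are gone in the product, where C8 is a stereocentre carrying its hydrogen, the cyanomethyl group, S3 and C6. Every atom of both partners ends up in the product, and the two substituted ring carbons, C8 and C6, are neighbours. At the saddle point the reacting atoms form a ring of five atoms. What remains is the height of the barrier to reach it.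

No structure was relaxed in a solvent: each number there rests on single points at the gas-phase geometries and is set against the gas phase; energies are electronic, at B3LYP-D3(BJ)/def2-SVP, the barrier counted from the complex of the two partners; 0.5 kcal/mol or less counts as about the same. The calculation gives this step a barrier of 14.6 kcal/mol in the gas phase. In the conductor-like model acetonitrile raises the barrier by 0.8 kcal/mol and toluene raises it by 0.4 kcal/mol: the second counts as about the same as in the gas phase. In SMD acetonitrile raises the barrier by 0.4 kcal/mol and toluene raises it by 0.2 kcal/mol: both count as about the same as in the gas phase. Which of the two continuum models is used, the conductor-like one or SMD, moves the barrier by no more than 0.5 kcal/mol for either solvent. By charge is meant the IAO charge. The labelled atoms are C8, S3 and O4 on one side and C6 and C5 on the other; at them C8-C6 and O4-C5 form, C8-S3 drops to a single bond and C6-C5 drops to a double bond. At the transition state the labelled atoms bear 0.39 e less charge, signs aside, than at the reactant end of the path. Take 100 steps computed alike whose labelled atoms bear over 0.10 e less charge, signs aside, at the transition state: acetonitrile in the conductor-like model lowers the barrier in 31 of them, leaves it about the same in 36 and raises it in 33; this step is among the 33 with the higher barrier; in SMD acetonitrile leaves this step's barrier about the same. Oxidised sulfur needs a larger basis than def2-SVP. On the same geometries the more reliable ωB97M-V/def2-TZVP gives this step a gas-phase barrier of 22.1 kcal/mol.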